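`[CH2:4]=[S+:6][O-:7].C[C:1]#[C:9]c1cccc(C#N)c1`

Two bonds have to be made in this step, C4-C9 and O7-C1. C4-S6 drops to a single bond, and C9-C1 goes from the triple bond of the alkyne to the double bond of the ring. Here is the step as drawn: `[CH2:4]=[S+:6][O-:7].C[C:1]#[C:9]c1cccc(C#N)c1>>C[C:1]1=[C:9](c2cccc(C#N)c2)[CH2:4][S:6][O:7]1`. The step drawn here, read from left to right, is a 1,3-dipolar cycloaddition of a sulfine (a thiocarbonyl oxide) to an alkyne.

Take the left side one partner at a time. The sulfine `[CH2:4]=[S+:6][O-:7]` is a small three-atom unit: C4 is its methylene end, S6 stands in the middle with the positive formal charge, and O7 is the other end with the negative formal charge. The alkyne `C[C:1]#[C:9]c1cccc(C#N)c1` has two different ends. C1 carries a methyl group. C9 carries a benzene ring, and that ring has a cyano group in the meta position. So the two alkyne carbons are easy to tell apart in the drawing. The product `C[C:1]1=[C:9](c2cccc(C#N)c2)[CH2:4][S:6][O:7]1` shows how the partners are joined: the methylene carbon C4 sits on the aryl-bearing carbon C9, and O7 sits on the methyl-bearing carbon C1. That gives a ring of five atoms, running C1, C9, C4, S6, O7, with S6 between C4 and O7, and both formal charges are gone. The drawing gives the connections and nothing on the energy. For that I turn to the calculation.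

The level is B3LYP-D3(BJ)/def2-SVP in the gas phase and the energies are given in electronic energy, unless something else is named; a barrier is counted from the complex of the two partners. Bond orders are Wiberg bond orders in the IAO basis.

Look at the pairs C4-C9 and O7-C1: 24% into the stretch of the path in which the bonds change, the electronic energy at B3LYP-D3(BJ)/def2-SVP in the gas phase stands at 19.3 kcal/mol above the complex of the two partners; C4-C9 is 2.38 Å long (bond order 0.19), O7-C1 is 2.25 Å long (0.18).

Where on the path does the transition state lie? The transition state comes at 36% of the stretch of the path in which the bonds change, and judged by how far the bond changes have come, the transition state is early.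

How high is the climb to it? The calculation puts that at a 21.1 kcal/mol barrier in electronic energy above the complex of the two partners at B3LYP-D3(BJ)/def2-SVP in the gas phase. Right beside it stands a 27.6 kcal/mol barrier in electronic energy above the complex of the two partners at ωB97M-V/def2-TZVP//B3LYP-D3(BJ)/def2-SVP in the gas phase. Along the path the bonds change in one stage.

Now look again at C4-C9 and O7-C1, the two links that close the ring around S6: 97% into the stretch of the path in which the bonds change, the electronic energy at B3LYP-D3(BJ)/def2-SVP in the gas phase stands at 35.8 kcal/mol below the complex of the two partners; C4-C9 is 1.56 Å long (bond order 0.97), O7-C1 is 1.43 Å long (1.00).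

The point at 97% of that stretch is not the path's end: its energy stands 19.5 kcal/mol above the minimum at the product end of the path. The step as a whole carries a reaction energy of -55.3 kcal/mol in electronic energy between the minima at the two ends of the path at B3LYP-D3(BJ)/def2-SVP in the gas phase. A basis as small as def2-SVP describes oxidised sulfur poorly. B3LYP-D3(BJ)/def2-SVP puts this step's reaction energy too low: on the same geometries ωB97M-V/def2-TZVP gives -46.4 kcal/mol.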